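Read off the drawing, `COCCN(C)C(=O)[C@]1(Cc2cccc(F)c2)c2c(cnc3c(-c4ccc(C(F)(F)F)cc4)cnn23)C[N:8]1CCC[CH2:6][Br:9]>>COCCN(C)C(=O)[C@]1(Cc2cccc(F)c2)c2c(cnc3c(-c4ccc(C(F)(F)F)cc4)cnn23)C[N+:8]12CCC[CH2:6]2.[Br-:9]` places N8 in a ring. Its ring neighbours are a methylene group and a quaternary carbon that bears the amide group and the fluorobenzyl group. The third carbon on N8 opens a four-carbon chain, and C6 at the far end of that chain carries Br9.

Which bonds change? N8-C6 forms and C6-Br9 breaks. In kind, the step is a displacement of bromide by an amine of the same chain, which closes a ring. In the product N8 bears a formal positive charge, and Br9 is a bromide anion.

What should such a step cost? The forecaster reasoned that charge separation would be the main cost. It argued that only the nearby positive centre and weak contacts would support the leaving bromide. A primary carbon and a good leaving group should make the displacement easier, and the short tether should help too. The forecaster judged N8 a weak nucleophile, and it thought that the neighbouring quaternary carbon would obstruct the approach. It concluded that help and hindrance would about cancel in the barrier.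

What shape should the transition state have? The forecaster pictured a late transition state. C6-Br9 should be strongly stretched there, and N8-C6 should be short for a forming bond but should stay longer than in the product.

What do the computed geometries give? They open with a C6-Br9 length of 1.95 Å in the path's first minimum and an N8-C6 distance of 1.51 Å at the product end. Beside these stands N8-C6 at 1.98 Å and C6-Br9 at 2.56 Å in the transition state. As to the forming bond, the guess of 2.05 Å for N8-C6 was 0.07 Å too long. The forecast of 2.55 Å for C6-Br9 turned out 0.01 Å too short.

What else can be said of the two bonds there? Bond orders are Wiberg's, computed with GFN2-xTB. The calculation assigns N8-C6 with a bond order of 0.36 at the saddle, beside C6-Br9 with a bond order of 0.52.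

How large is the barrier? The neural network potential OrbMol v2 gave structures and energies. Gas-phase electronic energy is meant, counted from the path's first minimum, unless noted. The calculation arrives at a barrier that comes to 29.5 kcal/mol. On the height, the blind guess of 25.0 kcal/mol for the barrier proved 4.5 kcal/mol too low. The barrier rests on a single initial conformer.

Where does the product lie? The step comes with a reaction energy that comes to 7.0 kcal/mol between the path's two minima, the products lying together as an ion pair. The potential approximates ωB97M-V/def2-TZVPD. The uphill reaction energy belongs to the gas phase. A polar solvent stabilises the ammonium and bromide ions, and there such a ring closure runs downhill.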